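`CS(=O)(=O)[N:3]=[N+:5]=[N-:2].FC(F)[C:8]#[CH:7]`

Two bonds have to be made, N3-C7 and N2-C8, and you break none outright; here is the reaction as drawn: `CS(=O)(=O)[N:3]=[N+:5]=[N-:2].FC(F)[C:8]#[CH:7]>>CS(=O)(=O)[n:3]1[n:5][n:2][c:8](C(F)F)[cH:7]1`. Let us read it atom by atom. The azide is the chain N3, N5, N2, and N3 carries the methylsulfonyl group through sulfur. N5 stands in the middle, with a formal positive charge, and N2 is the end atom, with a formal negative charge. The alkyne has two carbons: C7 carries a hydrogen, and C8 carries the difluoromethyl group. Now match the ends. N3, the atom with the sulfonyl group, bonds to C7, the atom with the hydrogen, and N2 bonds to C8. The product drawn is a five-membered ring with three nitrogens and two carbons, and the methylsulfonyl group stays on its nitrogen. C7-C8 is drawn triple in the alkyne and stands as a ring bond in the product; N3-N5 and N5-N2 are drawn double in the azide and stand as ring bonds in the product as well.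

The step drawn here, read from left to right, is a 1,3-dipolar cycloaddition of an azide to an alkyne.

You will want two conventions in your head as we walk the path. Keep in mind that the level is B3LYP-D3(BJ)/def2-SVP in the gas phase, the energies are given in electronic energy and a barrier is counted from the complex of the two partners, unless something else is named. Keep in mind too that the charges are IAO charges and the bond orders are of Wiberg's kind, in the IAO basis.

Take N3-C7 and N2-C8, the two bonds to watch: 25% of the way along the stretch of the path in which the bonds change, the electronic energy at B3LYP-D3(BJ)/def2-SVP in the gas phase lies 20.0 kcal/mol above the complex of the two partners; N3-C7 measures 2.19 Å (bond order 0.25), N2-C8 measures 2.24 Å (0.25). Where does the transition state lie? The transition state lies at 29% of the stretch of the path in which the bonds change. How high is the climb to it? The climb comes out as a 20.2 kcal/mol barrier at B3LYP-D3(BJ)/def2-SVP in the gas phase, in electronic energy, above the complex of the two partners. Right beside it stands a 23.2 kcal/mol barrier at ωB97M-V/def2-TZVP//B3LYP-D3(BJ)/def2-SVP in the gas phase, in electronic energy, above the complex of the two partners.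

How far have the two forming bonds come by then? The two forming bonds have made 23% of their change in bond order at the transition state, on average: by that measure (under 40% early, over 60% late) it is early; where it lies on the way, in per cent of the stretch, is another measure. And at the transition state, which of the two new bonds has come further? At the transition state, N3-C7 and N2-C8 are about equally far along. Do the two bonds change together, or one after the other? Along the path N3-C7 and N2-C8 change together. Taken bond by bond, N3-C7 has made half of its change by 52% of the stretch of the path in which the bonds change, and N2-C8 has made half of its change by 53% of that stretch. The path has a single stage.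

Now read N3-C7 and N2-C8 once again: 98% of the way along the stretch of the path in which the bonds change, the electronic energy at B3LYP-D3(BJ)/def2-SVP in the gas phase lies 45.0 kcal/mol below the complex of the two partners; N3-C7 measures 1.41 Å (bond order 1.19), N2-C8 measures 1.40 Å (1.24). From the point at 98% of that stretch the energy has 18.9 kcal/mol yet to fall to the minimum at the product end of the path. The calculation gives a reaction energy of -63.9 kcal/mol at B3LYP-D3(BJ)/def2-SVP in the gas phase, in electronic energy, between the minima at the two ends of the path.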